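`O=[C:6]1[CH2:2][C:9](c2ccccc2)=[C:4](C(F)(F)F)[CH2:5][O:1]1`

Notes on this ring, read off the drawing before anything else. The reactant is a six-membered ring with one oxygen in it. Going round: C6, C2, C9, C4, C5, O1, then back to C6. C6 is the carbonyl carbon, carrying the exocyclic oxygen and bonded to the ring oxygen O1. Next to it sits C2, a methylene carbon, and C2 is attached to C9, which carries the phenyl group. C9 is double-bonded to C4, and C4 carries the trifluoromethyl group. C5 is the other methylene carbon, sitting between C4 and O1.

The whole step as drawn: `O=[C:6]1[CH2:2][C:9](c2ccccc2)=[C:4](C(F)(F)F)[CH2:5][O:1]1>>O=[C:6]=[O:1].FC(F)(F)[C:4]([C:9](c1ccccc1)=[CH2:2])=[CH2:5]`. The step drawn here, read from left to right, is a retro-hetero-Diels-Alder loss of carbon dioxide from a 3,6-dihydro-2-pyranone to a diene.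

Two bonds break, C2-C6 and C5-O1. C6 and O1 end up in carbon dioxide, along with the exocyclic oxygen on C6. The four carbons C2, C9, C4 and C5 remain as the diene. No hydrogen moves: C2 and C5 each keep both of theirs and become the methylene ends of the diene. The phenyl and trifluoromethyl groups stay on C9 and C4, so those two become the inner diene carbons. In the drawn structures C2-C9 rises to a double bond, C4-C5 rises to a double bond, C9-C4 drops to a single bond, and O1-C6 rises to a double bond.

For the numbers that come: barriers are counted from the minimum at the reactant end of the path; unless something else is named they are given in electronic energy, in the gas phase, at B3LYP-D3(BJ)/def2-SVP. Also, bond orders are Wiberg bond orders in the IAO basis and charges are IAO charges.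

Where does the transition state lie? The transition state comes at 53% of the stretch of the path in which the bonds change, and judged by how far the bond changes have come, the transition state is central.

How high is the barrier? The climb comes out as a 37.4 kcal/mol barrier in electronic energy above the minimum at the reactant end of the path at B3LYP-D3(BJ)/def2-SVP in the gas phase, beside a 43.5 kcal/mol barrier in electronic energy above the minimum at the reactant end of the path at ωB97M-V/def2-TZVP//B3LYP-D3(BJ)/def2-SVP in the gas phase.

At the transition state the atoms to watch are C2, C6, C5 and O1. At 53% of the stretch of the path in which the bonds change the electronic energy at B3LYP-D3(BJ)/def2-SVP in the gas phase is 37.4 kcal/mol above the minimum at the reactant end of the path, with C2-C6 at 1.76 Å (bond order 0.62), C5-O1 at 2.21 Å (0.26).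

Which of the two breaking bonds has come further there? C5-O1 is further along than C2-C6 at the transition state.

And do C2-C6 and C5-O1 break together or one after the other? Along the path C2-C6 lags behind C5-O1. C5-O1 reaches half of its change at 39% of the stretch of the path in which the bonds change, and C2-C6 reaches half of its change at 62% of that stretch. The path runs in one stage.

The next look goes to the same four atoms, C2, C6, C5 and O1. At 98% of the stretch of the path in which the bonds change the electronic energy at B3LYP-D3(BJ)/def2-SVP in the gas phase is 17.8 kcal/mol above the minimum at the reactant end of the path, with C2-C6 at 2.35 Å (bond order 0.09), C5-O1 at 2.50 Å (0.02).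

The point at 98% of that stretch is not the path's end: its energy stands 20.1 kcal/mol above the minimum at the product end of the path. The calculation gives a -2.3 kcal/mol reaction energy in electronic energy between the minima at the two ends of the path at B3LYP-D3(BJ)/def2-SVP in the gas phase.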